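In `C[CH:1]=[O:5].C=[C:8](C)[CH:2](C)[NH2:4]>>[H]/[N:4]=[CH:2]/C.C=[C:8](C)[CH:1](C)[OH:5]` the bonds that have to be made are C8-C1 and H4-O5, and those that have to be broken are C2-C8 and N4-H4. What changes in this step is this: a carbon-carbon bond forms, a hydrogen-oxygen bond forms, a carbon-carbon bond breaks, a hydrogen-nitrogen bond breaks, a carbon-nitrogen single bond becomes a double bond and a carbon-oxygen double bond becomes a single bond; the class of this step holds steps that start from two molecules, taken from a public data set and computed anew, that share one pattern of such changes with it. Membership goes by the changing bonds and by which of them share an atom, not by what else the molecules bear; the largest member has 10 non-hydrogen atoms. One molecule is acetaldehyde, `C[CH:1]=[O:5]`: its carbonyl carbon C1 bears a methyl group and one hydrogen, and O5 is bound to C1 alone. The other is a primary amine, `C=[C:8](C)[CH:2](C)[NH2:4]`. Its C2 carries a methyl group, one hydrogen, the nitrogen N4 and the alkene carbon C8. N4 bears two hydrogens, one of them H4, and C8 bears a methyl group and a methylene end joined to it by the double bond. The carbon-carbon bond that is lost and the one that is made both end at C8, and the two bonds to H4 pass that hydrogen from nitrogen to oxygen. C2-N4 rises to a double bond and C1-O5 drops to a single bond. At the saddle point the reacting atoms form a ring of six atoms. New among the products are an imine, `[H]/[N:4]=[CH:2]/C`, whose C2 bears a methyl group and one hydrogen and whose N4 bears one hydrogen, and an alcohol, `C=[C:8](C)[CH:1](C)[OH:5]`, whose C1 bears a methyl group, one hydrogen, the alkene carbon C8 and the hydroxyl group of O5. The geometries come from B3LYP-D3(BJ)/def2-SVP; the barriers, electronic energies in the gas phase, count from the separated molecules. This step's barrier is 60.9 kcal/mol at M06-2X/def2-TZVP and 62.4 kcal/mol at ωB97M-V/def2-TZVP: it moves by +1.5 kcal/mol. Eight of ten of the 98 steps of its class computed alike show a move between +0.6 kcal/mol and +2.7 kcal/mol, with a median of +1.6 kcal/mol: this step lies inside that span. For a next step computed alike expect the barrier at ωB97M-V/def2-TZVP within 1.1 kcal/mol of its barrier at M06-2X/def2-TZVP plus the class's median: of the steps counted, eight of ten or more bear that out. Left as it stands, this step's 60.9 kcal/mol at M06-2X/def2-TZVP lies 1.5 kcal/mol from its barrier at ωB97M-V/def2-TZVP; with the median added the sum reads 62.5 kcal/mol and misses by 0.1 kcal/mol: within the allowance. This step is itself among the 98 steps counted.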